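In `C[C:2](=[O:7])[CH2:9][B:3](c1ccncc1)c1ccncc1>>C[C:2]([O:7][B:3](c1ccncc1)c1ccncc1)=[CH2:9]`, the bond B3-O7 has to be made and the bond B3-C9 has to be broken. As drawn, from left to right, this step is a 1,3-shift of boron from carbon to oxygen in an alpha-boryl ketone. The drawn reactant holds the atoms B3, C9, C2 and O7 in a chain: boron is bonded to the methylene carbon C9, C9 is joined to the carbonyl carbon C2, and C2 carries the oxygen O7 and a methyl group. Boron keeps its two pyridine rings and stays bonded to three atoms on both sides; one partner changes, from C9 to O7. The exchange also rewrites the carbon skeleton as drawn. C2-O7 drops to a single bond, and C9-C2 rises to a double bond, so the product has a terminal methylene group and an oxygen bridging C2 and boron. No hydrogen moves.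

The saddle point between these two structures and the minima on both sides were optimised at B3LYP-D3(BJ)/def2-SVP; every other level in this account is a single point on those geometries. Three questions are open. How high is the barrier at each level? What reaction energy does each level assign to the step? How far does the barrier at each other level lie from the one at the geometry's own level?

Throughout, energies are given in electronic energy at B3LYP-D3(BJ)/def2-SVP in the gas phase, unless something else is named, and a barrier is counted from the reactant at its lowest located minimum. The passage of boron from C9 to O7 meets a barrier of 8.8 kcal/mol in electronic energy above the reactant at its lowest located minimum at B3LYP-D3(BJ)/def2-SVP in the gas phase. The next single point gives a barrier of 5.1 kcal/mol in electronic energy above the reactant at its lowest located minimum at PBE0-D3(BJ)/def2-SVP//B3LYP-D3(BJ)/def2-SVP in the gas phase. The remaining level yields a barrier of 5.8 kcal/mol in electronic energy above the reactant at its lowest located minimum at ωB97M-V/def2-TZVP//B3LYP-D3(BJ)/def2-SVP in the gas phase.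

Now the two ends of the step. Between the ketone and the product with boron on oxygen, the calculation finds a reaction energy in electronic energy between the separate, relaxed molecules of the two sides at B3LYP-D3(BJ)/def2-SVP in the gas phase that comes to -15.8 kcal/mol. The same pair of molecules has a reaction energy in electronic energy between the separate, relaxed molecules of the two sides at PBE0-D3(BJ)/def2-SVP//B3LYP-D3(BJ)/def2-SVP in the gas phase that comes to -14.1 kcal/mol. The remaining level assigns them a reaction energy in electronic energy between the separate, relaxed molecules of the two sides at ωB97M-V/def2-TZVP//B3LYP-D3(BJ)/def2-SVP in the gas phase that comes to -15.3 kcal/mol.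

What is left is the distance of each barrier from the geometry's own level, taken in the same order. In electronic energy in the gas phase, the change from B3LYP-D3(BJ)/def2-SVP to PBE0-D3(BJ)/def2-SVP//B3LYP-D3(BJ)/def2-SVP lowers the barrier, counted from the reactant at its lowest located minimum, by 3.7 kcal/mol. For the remaining level, in electronic energy in the gas phase, the change from B3LYP-D3(BJ)/def2-SVP to ωB97M-V/def2-TZVP//B3LYP-D3(BJ)/def2-SVP lowers the barrier, counted from the reactant at its lowest located minimum, by 3.0 kcal/mol.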